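`C/[C:3](=[C:7](\N)[CH:1]=O)[CH2:4]O`

Bonds to make and bonds to break among C1, C3, C4 and C7: that is your task in this reaction, `C/[C:3](=[C:7](\N)[CH:1]=O)[CH2:4]O>>O=[CH:1][CH2:4]O.C[C:3]#[C:7]N`. By its class are meant the steps of two public data sets, computed anew, that share its pattern of bonds formed, broken and changed in order between the same elements.

What do you have on the left? The reactant, `C/[C:3]([CH2:4]O)=[C:7](\N)[CH:1]=O`, is an open chain with one carbon-carbon double bond, C7-C3. What sits on each end of that double bond? C3 carries a methyl group and the carbon C4. C7 carries an amino group and the carbon C1. And what sits on those two outer carbons? C1 is a formyl carbon, with one hydrogen and a doubly bonded oxygen. C4 is a methylene carbon that bears a hydroxyl group. All four reacting atoms are carbons, then, and the oxygen, nitrogen and hydrogen atoms stay on the atoms that hold them in the reactant.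

Now, which bonds change? Read them off the labels. C4-C1 forms. C4-C3 breaks. C7-C1 breaks. C7-C3 rises to a triple bond. So how many molecules do you get? Two, from one reactant, and no other molecule takes part.

What is new in them? In `O=[CH:1][CH2:4]O`, C1 and C4 are joined, giving a two-carbon aldehyde with its hydroxyl group on C4. In `C[C:3]#[C:7]N`, C3 and C7 are the two ends of a carbon-carbon triple bond: C3 now bears just the methyl group, and C7 just the amino group.

And the transition state? At the saddle point, the reacting atoms C1, C7, C3 and C4 form a ring of four atoms.

Gas phase, electronic energies, barriers from the minimum at the reactant end of the path; the geometries come from B3LYP-D3(BJ)/def2-SVP.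

94.4 kcal/mol at M06-2X/def2-TZVP, 94.3 kcal/mol at ωB97M-V/def2-TZVP: this step's barrier moves by -0.1 kcal/mol between the two. Among the 64 steps of its class computed alike the median move is -0.1 kcal/mol; between -2.3 kcal/mol and +1.7 kcal/mol lie eight of ten: this step lies inside that span. Between M06-2X/def2-TZVP and ωB97M-V/def2-TZVP the class's median move is small, -0.1 kcal/mol: on a next step of this class computed alike it is the allowance that counts: 2.2 kcal/mol around the barrier at M06-2X/def2-TZVP with the median added, as in eight of ten or more of these steps. For this step the sum is 94.3 kcal/mol and the barrier at ωB97M-V/def2-TZVP 94.3 kcal/mol: 0.0 kcal/mol apart, within the allowance; taken as it is, the barrier at M06-2X/def2-TZVP misses that at ωB97M-V/def2-TZVP by 0.1 kcal/mol; this step is one of the 64 steps counted.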